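Student: How high is the barrier when these two molecules close a ring, and how far apart are the joining carbons at the top of it?

The forecaster reasoned that this would be a cycloaddition in which both new bonds are made through a single transition state. Let me lay out what it was looking at. The whole reaction is `C/[CH:1]=[CH:3]/[CH:4]=[CH:5]/Cl.COC(=O)[CH:9]=[CH2:8]>>COC(=O)[C@@H:9]1[C@H:5](Cl)[CH:4]=[CH:3][C@H:1](C)[CH2:8]1`. As for the names, partner A is `C/[CH:1]=[CH:3]/[CH:4]=[CH:5]/Cl`, which bears C1, C3, C4 and C5, and partner B is `[CH2:8]=[CH:9]C(=O)OC`, which bears C8 and C9. In partner A, C1 bears a methyl group and C5 bears the chlorine, and the chain runs from C1 through C3 and C4 to C5. In partner B, C8 is the methylene end of the double bond and C9 bears the ester group. As drawn, C1-C8 forms and C5-C9 forms, and the product is a ring of six carbons. C3-C4 rises to a double bond. C1-C3 drops to a single bond, C4-C5 drops to a single bond, and C8-C9 drops to a single bond.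

On the two lengths, the forecaster argued that the double bond of partner B is polarised, and it thought that the methylene end would engage the other partner more readily than the carbon with the ester. The forecaster judged the contact between the chlorine-bearing carbon and the ester-bearing carbon to be the less eager pairing electronically. With both effects pushing one way, it expected C1-C8 to be clearly shorter than C5-C9 at the transition state.

On the barrier, the forecaster thought that the orientation of the two partners was the electronically matched one, so that it should add nothing to the climb. It expected some extra cost from substituents at both ends of the four-carbon chain. It also expected the chlorine to deactivate partner A slightly. The barrier should therefore lie a little above that of an unsubstituted pair of the same kind.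

On the position along the path, the forecaster reasoned that the reaction would release a good deal of energy and that the forming bonds would still be long. From this it expected a transition state close to the reactant side.

Now to the calculation, beginning with geometry. The reacting atoms form a ring of six atoms at the saddle point, in the endo arrangement, with the ester carbonyl group s-cis to the C8-C9 double bond. The optimised saddle point has a C1-C8 distance of 2.08 Å at the transition state. For this bond, the forecast of 2.15 Å for C1-C8 is 0.07 Å longer than the calculated value and counts as a hit. The other contact appears with a C5-C9 distance of 2.42 Å. The forecast of 2.45 Å for C5-C9 is 0.03 Å longer than the calculated value and counts as a hit.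

Your question about height needs a convention: barriers are counted from the separated molecules; unless something else is named they are given in electronic energy, in the gas phase, at ωB97X-D/def2-TZVP//B3LYP-D3(BJ)/def2-SVP. The geometry level by itself yields a barrier in electronic energy above the separated molecules at B3LYP-D3(BJ)/def2-SVP in the gas phase that comes to 9.8 kcal/mol. With the refined energies the calculation arrives at a barrier in electronic energy above the separated molecules at ωB97X-D/def2-TZVP//B3LYP-D3(BJ)/def2-SVP in the gas phase that comes to 18.9 kcal/mol. Set against that number, the blind forecast of 20.0 kcal/mol for the barrier in electronic energy above the separated molecules at ωB97X-D/def2-TZVP//B3LYP-D3(BJ)/def2-SVP in the gas phase lies 1.1 kcal/mol over the calculated value and counts as a hit. Beyond the saddle point, the cyclohexene product comes with a reaction energy in electronic energy between the separate, relaxed molecules of the two sides at ωB97X-D/def2-TZVP//B3LYP-D3(BJ)/def2-SVP in the gas phase that comes to -44.2 kcal/mol.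

What remains is how much bonding is already present at the top. One definition is needed here: by bond order is meant the Wiberg bond order in the IAO basis, by charge the IAO charge, at B3LYP-D3(BJ)/def2-SVP. In these terms, C1-C8 has covered 45% of the way to its product bond order at the transition state, and C5-C9 has covered 28% of the way to its product bond order. Over the pair, the two forming bonds have made 37% of their change in bond order on average. Concerning where the saddle point lies on the path, the blind forecast that the transition state would be early holds: the transition state is early.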